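`Br[C:5]#[N+:7][O-:4].CC(C)(C)[C:1](c1ncco1)=[S:9]`

Start from the bonds C5-S9 and O4-C1 and look for them in the reaction as drawn: `Br[C:5]#[N+:7][O-:4].CC(C)(C)[C:1](c1ncco1)=[S:9]>>CC(C)(C)[C@@:1]1(c2ncco2)[O:4][N:7]=[C:5](Br)[S:9]1`. As drawn, from left to right, this step is a 1,3-dipolar cycloaddition of a nitrile oxide to a thiocarbonyl group.

What are the two molecules? On one side stands `Br[C:5]#[N+:7][O-:4]`, a nitrile oxide in which C5 is joined by a triple bond to N7 and N7 is joined to O4. N7 carries a formal plus charge, and O4 carries a formal minus charge. On the other side stands `CC(C)(C)[C:1](c1ncco1)=[S:9]`, a thiocarbonyl compound with a double bond between C1 and S9.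

What do you find on the reacting atoms? C5 bears a bromine atom, and that atom stays on C5 in the product. C1 bears two groups: a tert-butyl group and an oxazole ring, joined through the ring carbon that stands between the ring oxygen and the ring nitrogen. Both groups are still on C1 in the product. S9 has C1 as its one neighbour, and O4 has N7 as its one neighbour.

Now take the bonds one at a time. Two bonds form: C5-S9 joins the carbon of the nitrile oxide to the sulfur, and O4-C1 joins the oxygen of the nitrile oxide to the thiocarbonyl carbon. No bond breaks outright. C5-N7 drops to a double bond, and S9-C1 drops to a single bond. And O4-N7? It stands as a single bond on both sides of the drawing.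

Where does that leave you? With `CC(C)(C)[C@@:1]1(c2ncco2)[O:4][N:7]=[C:5](Br)[S:9]1`, in which a ring closes through C1, O4, N7, C5 and S9, and no formal charge is drawn. In this product C1 holds four single bonds: to S9, to O4, to the tert-butyl group and to the oxazole ring.

At the saddle point the reacting atoms form a ring of five atoms. How far have C5-S9 and O4-C1 come there, and where does this step stand among its like?

Counted from the complex of the two partners, the energies are electronic, at B3LYP-D3(BJ)/def2-SVP in the gas phase; how far a bond has come is measured by the share made of its change in Wiberg bond order from end to end of the path. The step has a barrier of 5.7 kcal/mol and a reaction energy of -34.9 kcal/mol. At the saddle point C5-S9 measures 2.43 Å (bond order 0.26) and O4-C1 measures 2.59 Å (bond order 0.13). On the mean the two forming bonds have come 20% of their way at the saddle point; the 64 steps of its class computed alike show a median of 23%, eight of ten between 18% and 24%: this step lies inside that span. Of these steps the half with a reaction energy of -35.4 kcal/mol or under has its saddle points at a median of 20%, the other half at 24%: in this class the bonds have come less far at the saddle points of the more downhill steps; this step is of the less downhill half. Beside two other classes computed alike, from the most downhill on, each with its median reaction energy and the median of how far the bonds have come at its saddle points: this step's class, 64 steps: -35.4 kcal/mol, 23%; a hetero-Diels-Alder reaction of a diene with a heterodienophile, 617 steps: -15.4 kcal/mol, 43%; a retro-hetero-Diels-Alder loss of carbon dioxide from a 3,6-dihydro-2-pyranone to a diene, 494 steps: -0.4 kcal/mol, 53%. A next step of this step's class has 5 points to allow for around the class's median: eight of ten or more of its steps keep within that; less far the more downhill that next step is. For steps of this kind the more reliable ωB97M-V/def2-TZVP puts the reaction energy about 10 kcal/mol lower than B3LYP-D3(BJ)/def2-SVP does, which would make it about -45 kcal/mol for this step. At ωB97M-V/def2-TZVP the median reaction energy for this step's class would be about -45 kcal/mol in place of -35.4 kcal/mol.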